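`N#Cc1cc[c:5]([C:7](=O)[N:4]=[N+:3]=[N-:6])cc1>>N#Cc1cc[c:5]([N:4]=[C:7]=O)cc1.[N:3]#[N:6]`

`O=[C:7]([N:4]=[N+:3]=[N-:6])[c:5]1ccoc1>>[N:6]#[N:3].O=[C:7]=[N:4][c:5]1ccoc1`

The two reactions shown share their class: either one, taken from left to right as drawn, is a Curtius rearrangement.

Same in both: the left-hand side is one molecule, an acyl azide, with a chain of three nitrogens, N4, N3 and N6, joined through N4 to the carbonyl carbon C7, and C7 joined to the ring carbon C5. The right-hand side is two molecules: an isocyanate, with the chain C5, N4, C7, oxygen, and dinitrogen, made of N3 and N6. For both the 4-cyanophenyl member and the 3-furyl member, C5-N4 forms, while C5-C7 and N4-N3 break. C7-N4 rises to a double bond, and N3-N6 rises to a triple bond. The one group changed is the one on C7 on the left, which stands on N4 on the right. In the 4-cyanophenyl member it is a six-membered benzene ring bearing a cyano group. In the 3-furyl member it is a five-membered furan ring with an oxygen among its ring atoms. C5 is a ring atom of this group in both members, and its bonds change. The cyano group is further off, on the ring carbon para to C5. The furan oxygen is separated from C5 by one ring carbon.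

A difference of 1.0 kcal/mol or less is too close to call; above that, the lower reaction energy is the more negative or less positive one; gas phase and electronic energy are common to the four reaction energies; structures are not part of the comparison: reactants and products are those optimised at B3LYP-D3(BJ)/def2-SVP for both levels; either member's reaction energy is a difference between the separate, relaxed molecules of the two sides: right-hand side less left-hand side.

The 4-cyanophenyl member's reaction energy at M06-2X/def2-TZVP amounts to -53.8 kcal/mol, the 3-furyl member's to -49.5 kcal/mol; the difference comes to 4.3 kcal/mol, and the lower value belongs to the 4-cyanophenyl member.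

For the reaction energy at ωB97M-V/def2-TZVP the calculation returns -54.0 kcal/mol for the 4-cyanophenyl member and -49.6 kcal/mol for the 3-furyl member, so that the 4-cyanophenyl member lies 4.4 kcal/mol lower.

On paper, the 3-furyl member's reaction forwards and the 4-cyanophenyl member's backwards add up to an exchange, whose energy is the 3-furyl member's reaction energy less the 4-cyanophenyl member's.

The 4-cyanophenyl member's reaction energy shifts by -0.2 kcal/mol between M06-2X/def2-TZVP and ωB97M-V/def2-TZVP; the 3-furyl member's shifts by -0.1 kcal/mol; that takes the difference from +4.3 kcal/mol to +4.4 kcal/mol: a change of 0.1 kcal/mol.

The count for this class covers 297 pairs built from 203 reactions: signs aside, the median is 0.2 kcal/mol for a reaction energy's shift and 0.1 kcal/mol for a difference's change, and 0.3 kcal/mol bounds the change in eight pairs out of ten; ranking is possible at M06-2X/def2-TZVP for 143 pairs: at ωB97M-V/def2-TZVP the ranking comes out the same in 138, opposite in none, too close to call in 5; this pair is part of that count.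

In the case of one more pair from this class, estimate the difference at ωB97M-V/def2-TZVP by the one at M06-2X/def2-TZVP; eight times out of ten the two lie within 0.3 kcal/mol; of the 143 ranked pairs the ranking survives in 138; the 0.1 kcal/mol of a difference compares with 0.2 kcal/mol for a reaction energy on its own: at least double; the accuracy of either level is not what these counts test.

Carried over unchanged, this pair's difference would be off by 0.1 kcal/mol, within the 0.3 kcal/mol allowed; the ranking is the same both times: the 4-cyanophenyl member lies lower at M06-2X/def2-TZVP and at ωB97M-V/def2-TZVP.

How often such an estimate holds was counted on some computed cases of the class; for further cases it may hold less often.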